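Question: for the addition of `CC(=O)[CH:4]=[N+:1]=[N-:2]` to `[CH2:6]=[C:7](C)COC`, describe how the bonds change along the computed path, locate the transition state and give the barrier.

The reacting atoms form a ring of five: C4, N1, N2, C6 and C7. With labels the reaction is `CC(=O)[CH:4]=[N+:1]=[N-:2].COC[C:7](C)=[CH2:6]>>COC[C@:7]1(C)[C@@H:4](C(C)=O)[N:1]=[N:2][CH2:6]1`. In the diazo compound `CC(=O)[CH:4]=[N+:1]=[N-:2]`, C4 carries one hydrogen and the acetyl group and is joined to N1, which bears the formal positive charge; N2 is the terminal nitrogen and bears the formal negative charge. In the alkene `COC[C:7](C)=[CH2:6]`, C6 is the methylene end, while C7 carries a methyl group and the methoxymethyl group. Reading across to the product `COC[C@:7]1(C)[C@@H:4](C(C)=O)[N:1]=[N:2][CH2:6]1`, two bonds are new. C4-C7 forms between the carbon of the diazo compound and the substituted carbon of the alkene. N2-C6 forms between the terminal nitrogen and the methylene end. Inside the partners, C4-N1 drops to a single bond and C7-C6 drops to a single bond. The product is a five-membered ring with a nitrogen-nitrogen double bond, and both C4 and C7 are stereocentres in it. At the transition state, the carbonyl of the acetyl group is s-trans to the reacting C4-N1 double bond.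

Three things are open. Do the two new bonds change together or one after the other? Where on the path does the transition state lie? How high is the barrier?

Two conventions are needed for the walk along the path. For the energies, unless something else is named, an energy here is an electronic energy at B3LYP-D3(BJ)/def2-SVP in the gas phase, and a barrier is counted from the complex of the two partners. For the measure of bonding, the bond orders are of Wiberg's kind, in the IAO basis.

Start on the reactant side and look at the two gaps that have to close, from C4 to C7 and from N2 to C6. In the calculation, at 24% of the stretch of the path in which the bonds change the electronic energy at B3LYP-D3(BJ)/def2-SVP in the gas phase is 19.7 kcal/mol above the complex of the two partners, with C4-C7 at 2.48 Å (bond order 0.14), N2-C6 at 2.33 Å (0.17).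

Next comes the position of the saddle point on this same scale. According to the computed path, the transition state comes at 44% of the stretch of the path in which the bonds change. As to its character, judged by how far the bond changes have come, the transition state is early. What separates the complex from this point is a 23.5 kcal/mol barrier in electronic energy above the complex of the two partners at B3LYP-D3(BJ)/def2-SVP in the gas phase. A single-point energy on the same geometry yields a 26.3 kcal/mol barrier in electronic energy above the complex of the two partners at ωB97M-V/def2-TZVP//B3LYP-D3(BJ)/def2-SVP in the gas phase.

Now go to the product end and look again at the same two contacts, which by now are the ring bonds of the product as drawn. There, at 98% of the stretch of the path in which the bonds change the electronic energy at B3LYP-D3(BJ)/def2-SVP in the gas phase is 7.6 kcal/mol below the complex of the two partners, with C4-C7 at 1.69 Å (bond order 0.88), N2-C6 at 1.59 Å (0.93).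

What remains is the question of sequence between the two new bonds, and whether the path shows any subdivision. On the latter, the path has a single stage. On the former, along the path N2-C6 and C4-C7 change together.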